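Which bonds have to be made and broken, and between which labelled atoms, in this reaction: `[CH:2]#[N+:7][O-:3].COC(=O)[C:8]1=[CH:5]CCCC1=O>>COC(=O)[C@@:8]12C(=O)CCC[C@@H:5]1[CH:2]=[N:7][O:3]2`?

The step drawn here, read from left to right, is a 1,3-dipolar cycloaddition of a nitrile oxide to an alkene.

Let us take the bonds one at a time. Two bonds form: C2-C5 and O3-C8. None of the drawn bonds breaks. What changes besides is bond order as drawn. C2-N7 is a triple bond on the left and drops to a double bond on the right. C5-C8 is the double bond of the alkene and drops to a single bond. N7-O3 is drawn as a single bond on both sides.

Now the two molecules. `[CH:2]#[N+:7][O-:3]` is the parent nitrile oxide. Its carbon, C2, bears one hydrogen and is bonded to N7. N7 carries the formal positive charge and O3 the formal negative charge. `COC(=O)[C:8]1=[CH:5]CCCC1=O` is a six-membered carbon ring with one double bond, C5-C8. C8 bears the methyl ester group and is also bonded to the ring ketone carbon. C5 bears one hydrogen and a methylene group, one of three in a chain that runs round to that ketone carbon. O3 attaches at C8, the alkene carbon with the two carbonyl groups next to it, and C2 attaches at C5, the alkene carbon with the hydrogen.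

The product, `COC(=O)[C@:8]12[O:3][N:7]=[CH:2][C@H:5]1CCCC2=O`, holds a new isoxazoline ring that shares C5-C8 with the carbon ring. No formal charge remains on N7 or O3. C8 now bears O3, the ester group, the ketone carbon and C5. C5 bears C2, its hydrogen and a ring methylene group. C2 keeps its hydrogen and has its double bond to N7.

Barriers from the separated molecules, in electronic energy, in the gas phase, on geometries optimised at B3LYP-D3(BJ)/def2-SVP. +3.4 kcal/mol: by so much this step's barrier moves from B3LYP-D3(BJ)/def2-SVP, 7.7 kcal/mol, to B3LYP-D3(BJ)/def2-TZVP, 11.1 kcal/mol. The 1,453 steps of its class computed alike show +2.9 kcal/mol in the median for that change, eight of ten between +2.1 kcal/mol and +4.0 kcal/mol: this step lies inside that span. What to allow for on a next step of this class computed alike: 1.1 kcal/mol around the barrier at B3LYP-D3(BJ)/def2-SVP with the class's median added, as in eight of ten or more of these steps. For this step too the sum came within the allowance: 10.6 kcal/mol, 0.5 kcal/mol from its barrier at B3LYP-D3(BJ)/def2-TZVP.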